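Looking at `CC(=O)[CH:4]=[N+:5]=[N-:2].COC(=O)C[C:6](C)=[CH2:7]>>COC(=O)C[C@@:6]1(C)[C@H:4](C(C)=O)[N:5]=[N:2][CH2:7]1`, the forecaster reasoned that C4, N5 and N2 would act as one three-atom dipole toward the alkene atoms C6 and C7. The step drawn here, read from left to right, is a 1,3-dipolar cycloaddition of a diazo compound to an alkene. Partner A is `CC(=O)[CH:4]=[N+:5]=[N-:2]`, which bears N2, C4 and N5, and partner B is `[CH2:7]=[C:6](C)CC(=O)OC`, which bears C6 and C7. In the drawn product a five-membered ring holds C4, N5, N2, C7 and C6, with a double bond between N5 and N2. C4 carries the acetyl group and one hydrogen, C6 carries a methyl group and the methylene chain that ends in the ester group, and C7 is a bare methylene end. The two new bonds are C4-C6 and N2-C7. C4-N5 drops to a single bond, and C6-C7 drops to a single bond.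

The forecaster reasoned that the acetyl group on C4 would pull electron density out of that diazo carbon. It thought the dipole would be a poor nucleophile at C4 and would act mainly as an electrophile through N2. It reasoned that the alkene would stay unactivated because a methylene would insulate its ester group. The methyl group on C6 was thought to make that end the more substituted and more positive-looking one, while C7 was expected to carry the larger share of the alkene's occupied orbital. The forecaster concluded that N2-C7 should be the shorter distance at the transition state and that C4-C6 should stay long. It judged that a quaternary centre, an electronically mismatched pair and lost conjugation in the dipole would all add to the barrier. It expected the transition state to be central.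

The computed path can now be followed from its shape. The path runs in one stage. At the saddle point the acetyl carbonyl group is s-trans to the C4-N5 bond, and the reacting atoms form a ring of five atoms. The optimised structure has C4-C6 measuring 2.29 Å at the transition state. The forecast of 2.45 Å for C4-C6 was 0.16 Å too long. The other new bond comes out as N2-C7 measuring 2.09 Å. The forecast of 2.15 Å for N2-C7 was 0.06 Å too long, which counts as a hit. The ring then closes with C4-C6 measuring 1.56 Å at the product end of the path and N2-C7 measuring 1.48 Å.

Distances alone leave open how far the electrons have moved, and for that question bond orders are the measure. Bond orders are Wiberg bond orders in the IAO basis and charges are IAO charges, at B3LYP-D3(BJ)/def2-SVP. The saddle point carries a C4-C6 bond order of 0.34 at the transition state and an N2-C7 bond order of 0.41. Among the bonds already present in the partners, the same structure has a C4-N5 bond order of 1.21, a C6-C7 bond order of 1.48 and an N5-N2 bond order of 2.24. For the two new bonds, C4-C6 has made 36% of its change in bond order, and N2-C7 has made 41% of its change in bond order. The calculation assigns a synchronicity of 0.93 at the transition state. On average the two forming bonds stand at 39% of their change in bond order at the transition state. The blind forecast that the transition state would be central does not hold: the saddle point is early.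

The frontier orbitals of the two partners are the next thing to look at. The gap from the HOMO of partner A to the LUMO of partner B at B3LYP-D3(BJ)/def2-SVP, 6.7 eV, is larger than the gap from the HOMO of partner B to the LUMO of partner A at B3LYP-D3(BJ)/def2-SVP, 4.7 eV.

Energies enter at this point, and they need a convention. Unless something else is named, barriers are counted from the separated molecules and given in electronic energy, in the gas phase, at M06-2X/def2-TZVP//B3LYP-D3(BJ)/def2-SVP. Between the two ends of the step the calculation places a -27.3 kcal/mol reaction energy at M06-2X/def2-TZVP//B3LYP-D3(BJ)/def2-SVP in the gas phase, in electronic energy, between the separate, relaxed molecules of the two sides. A split of the barrier into distortion and interaction is available as well. The 26.4 kcal/mol of electronic energy to distort partner A, the 13.8 kcal/mol of electronic energy to distort partner B and the electronic interaction energy of -26.8 kcal/mol between them add up to the barrier of 13.4 kcal/mol in electronic energy above the separated molecules at B3LYP-D3(BJ)/def2-SVP in the gas phase. What of a surrounding medium? At B3LYP-D3(BJ)/def2-SVP, in electronic energy, the SMD (solvation model based on density) continuum model of toluene in place of the gas phase raises the barrier, counted from the separated molecules, by 1.9 kcal/mol. At B3LYP-D3(BJ)/def2-SVP, in electronic energy, the SMD (solvation model based on density) continuum model of acetonitrile in place of the gas phase raises the barrier, counted from the separated molecules, by 2.4 kcal/mol. The remaining question is the height of the barrier across the functionals. The barrier in electronic energy above the separated molecules in the gas phase, always with the saddle point and the minima on both sides as optimised at B3LYP-D3(BJ)/def2-SVP, comes to 13.4 kcal/mol at B3LYP-D3(BJ)/def2-SVP, 12.4 kcal/mol at B3LYP-D3(BJ)/6-31G(d), 17.9 kcal/mol at PBE0-D3(BJ)/def2-TZVP, 22.6 kcal/mol at ωB97X-D/def2-TZVP and 21.7 kcal/mol at M06-2X/def2-TZVP. The blind forecast of 23.0 kcal/mol for the barrier in electronic energy above the separated molecules at M06-2X/def2-TZVP//B3LYP-D3(BJ)/def2-SVP in the gas phase was 1.3 kcal/mol too high, which counts as a hit.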